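Which bonds have to be made and broken in `C/[N+:1]([O-:9])=[CH:3]/c1ccc(F)cc1.COC[C:5]#[CH:2]>>COC[C:5]1=[CH:2][C@H:3](c2ccc(F)cc2)[N:1](C)[O:9]1`? You can read it off the drawing. C3-C2 forms, O9-C5 forms, and no bond breaks as drawn. C3-N1 drops to a single bond. C2-C5 is a triple bond on the left and a double bond on the right. What does each atom carry? C3 bears the fluorophenyl group and a hydrogen, N1 bears the methyl group and the formal positive charge, and O9 bears the formal negative charge. C5 holds the methoxymethyl group, and C2 holds a hydrogen. On the right, O9, N1, C3, C2 and C5 make up a ring of five atoms, and the formal charges are gone.

The step drawn here, read from left to right, is a 1,3-dipolar cycloaddition of a nitrone to an alkyne.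

The saddle point and the minima on both sides were optimised at B3LYP-D3(BJ)/def2-SVP, and at that saddle point the reacting atoms form a ring of five atoms. Every other level you meet today is a single point on those structures. So what is open? How high is the barrier at the geometry's own level, and how far does that number differ from level to level?

Energies are given in electronic energy at B3LYP-D3(BJ)/def2-SVP in the gas phase and a barrier is counted from the separated molecules, unless something else is named. The calculation finds a 9.4 kcal/mol barrier at B3LYP-D3(BJ)/def2-SVP in the gas phase, in electronic energy, above the separated molecules. For the whole step there is a reaction energy of -45.4 kcal/mol at B3LYP-D3(BJ)/def2-SVP in the gas phase, in electronic energy, between the separate, relaxed molecules of the two sides.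

What do you get if you keep the functional and change the basis set? Single points on the same structures give a 14.3 kcal/mol barrier at B3LYP-D3(BJ)/def2-TZVP//B3LYP-D3(BJ)/def2-SVP in the gas phase, in electronic energy, above the separated molecules. Beside it stands a reaction energy of -38.2 kcal/mol at B3LYP-D3(BJ)/def2-TZVP//B3LYP-D3(BJ)/def2-SVP in the gas phase, in electronic energy, between the separate, relaxed molecules of the two sides. From B3LYP-D3(BJ)/def2-SVP to B3LYP-D3(BJ)/def2-TZVP//B3LYP-D3(BJ)/def2-SVP the barrier, counted from the separated molecules, rises by 4.9 kcal/mol; both barriers are in electronic energy in the gas phase.

Now keep that basis set and change the functional. Here you have a 12.2 kcal/mol barrier at PBE0-D3(BJ)/def2-TZVP//B3LYP-D3(BJ)/def2-SVP in the gas phase, in electronic energy, above the separated molecules. The step as a whole comes to a reaction energy of -47.5 kcal/mol at PBE0-D3(BJ)/def2-TZVP//B3LYP-D3(BJ)/def2-SVP in the gas phase, in electronic energy, between the separate, relaxed molecules of the two sides. From B3LYP-D3(BJ)/def2-SVP to PBE0-D3(BJ)/def2-TZVP//B3LYP-D3(BJ)/def2-SVP the barrier, counted from the separated molecules, rises by 2.8 kcal/mol; both barriers are in electronic energy in the gas phase.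

One level remains, and it pairs a third functional with the basis set of the geometry's own level. What does it say? On the same structures you find an 11.5 kcal/mol barrier at ωB97X-D/def2-SVP//B3LYP-D3(BJ)/def2-SVP in the gas phase, in electronic energy, above the separated molecules. For the whole step it has a reaction energy of -52.2 kcal/mol at ωB97X-D/def2-SVP//B3LYP-D3(BJ)/def2-SVP in the gas phase, in electronic energy, between the separate, relaxed molecules of the two sides. From B3LYP-D3(BJ)/def2-SVP to ωB97X-D/def2-SVP//B3LYP-D3(BJ)/def2-SVP the barrier, counted from the separated molecules, rises by 2.1 kcal/mol; both barriers are in electronic energy in the gas phase.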